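Two bonds concern you here, and you can read them off the step as drawn, `c1cc(ccc1Cl)Nc1nc2c(n1Cc1ccccc1)ccc[n:1]2.C[CH2:8][Br:3]>>C(n1c2c([n+:1]([CH2:8]C)ccc2)nc1Nc1ccc(Cl)cc1)c1ccccc1.[Br-:3]`: N1-C8 forms and C8-Br3 breaks. What do the two sides look like? In the reactants, N1 is a ring nitrogen of the substrate, bonded to two ring carbons, and C8 is the methylene carbon of the bromoethane, bearing Br3. In the products, N1 carries a formal positive charge and the bromine stands alone as bromide. The change drawn is a displacement of halide from an alkyl halide by a pyridine-type nitrogen.

What is open? How high is the saddle point between these two sides? Is that height one number or several? In which kind of energy, and counted from what? Let us fix the convention. For this discussion, counting starts at the separated molecules, with gas-phase electronic energy, unless noted. Both energies and geometries are those of OrbMol v2 (a neural network potential).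

How high, then? In the calculation, the step has a barrier of 25.2 kcal/mol above the separate molecules, in electronic energy. What happens when you leave bare electronic energy? Turn to free energy. The treatment of low modes after Grimme gives each vibration an entropy between that of a harmonic oscillator and that of a free rotor, the softer the vibration the closer to the rotor, while zero-point energy and enthalpy stay harmonic. The barrier measured from the separate molecules rises by 13.2 kcal/mol when free energy (low modes treated after Grimme, 1 atm and 298 K) replaces electronic energy. You now have a barrier of 38.4 kcal/mol above the separate molecules, in free energy. One initial conformer lies behind the barrier.

Now the other question: from where do you count? Two molecules can meet before they react, and the pair in contact gives you a second reference. Return to electronic energy, and the same saddle point has a barrier of 32.6 kcal/mol above the complex of both partners, in electronic energy. The electronic barrier is 7.4 kcal/mol higher from the complex of the two partners than from the separate molecules. And in free energy? There the same saddle point has a barrier of 33.0 kcal/mol above the complex of the two partners, in free energy. The potential imitates ωB97M-V/def2-TZVPD.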